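The ring of atoms in which the bonds change lies in this step: `C[CH:3]=[N+:6]=[N-:7].C[C:8](C)=[CH:9]C1OCCO1>>C[C@H:3]1[N:6]=[N:7][C@H:9](C2OCCO2)[C:8]1(C)C`. Which atoms belong to it? At the saddle point the reacting atoms C3, N6, N7, C9 and C8 form a ring of five atoms. What has to be known before anything else is which bonds differ between the two sides as drawn. C3-C8 forms, and N7-C9 forms. C8-C9 drops to a single bond, and C3-N6 drops to a single bond. C8 carries two methyl groups, C9 carries a hydrogen and a ring that holds two oxygen atoms, and C3 carries a methyl group and a hydrogen. As drawn, from left to right, this step is a 1,3-dipolar cycloaddition of a diazo compound to an alkene.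

A careful reader asks next what a barrier for this step is worth while it stands at one level alone. The saddle point and the minima on both sides were optimised at B3LYP-D3(BJ)/def2-SVP, and every other level is a single point on those structures. What does a change of basis set do to the barrier of this saddle point? What does a change of functional do, and what does a change of both? None of that can be read off the drawing, and each question needs its own number. Here the level is B3LYP-D3(BJ)/def2-SVP in the gas phase, energies are told in electronic energy and a barrier is measured from the separated molecules, save where something else is named.

Begin with the basis set. In the calculation, set against B3LYP-D3(BJ)/def2-SVP, B3LYP-D3(BJ)/def2-TZVP//B3LYP-D3(BJ)/def2-SVP raises the barrier, counted from the separated molecules, by 3.2 kcal/mol; both barriers are in electronic energy in the gas phase. Now keep the basis set of the geometry and exchange the functional. For this saddle point, set against B3LYP-D3(BJ)/def2-SVP, ωB97X-D/def2-SVP//B3LYP-D3(BJ)/def2-SVP raises the barrier, counted from the separated molecules, by 3.3 kcal/mol; both barriers are in electronic energy in the gas phase. And with both exchanged at once? Here, set against B3LYP-D3(BJ)/def2-SVP, ωB97X-D/def2-TZVP//B3LYP-D3(BJ)/def2-SVP raises the barrier, counted from the separated molecules, by 6.3 kcal/mol; both barriers are in electronic energy in the gas phase.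

A shift still leaves open where each number stands. How high is the barrier itself, level by level, in the same order? For this step, one set of structures, the saddle point and the minima on both sides as optimised at B3LYP-D3(BJ)/def2-SVP, gives a barrier in electronic energy above the separated molecules in the gas phase of 10.5 kcal/mol at B3LYP-D3(BJ)/def2-SVP, 13.7 kcal/mol at B3LYP-D3(BJ)/def2-TZVP, 13.8 kcal/mol at ωB97X-D/def2-SVP and 16.8 kcal/mol at ωB97X-D/def2-TZVP.

The same doubt applies to the other end of the path, so the two sides of the drawn reaction need their own figures. What separates them at each level? The calculation assigns the step a reaction energy that comes to -37.0 kcal/mol in electronic energy between the separate, relaxed molecules of the two sides at B3LYP-D3(BJ)/def2-SVP in the gas phase. Next stands a reaction energy that comes to -31.3 kcal/mol in electronic energy between the separate, relaxed molecules of the two sides at B3LYP-D3(BJ)/def2-TZVP//B3LYP-D3(BJ)/def2-SVP in the gas phase. Then comes a reaction energy that comes to -44.5 kcal/mol in electronic energy between the separate, relaxed molecules of the two sides at ωB97X-D/def2-SVP//B3LYP-D3(BJ)/def2-SVP in the gas phase. The fourth level brings a reaction energy that comes to -39.5 kcal/mol in electronic energy between the separate, relaxed molecules of the two sides at ωB97X-D/def2-TZVP//B3LYP-D3(BJ)/def2-SVP in the gas phase.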